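`CO[C:9]1=[C:8](F)[CH2:7][C:5](=O)[O:4][CH2:6]1>>CO[C:9]([C:8](F)=[CH2:7])=[CH2:6].O=[C:5]=[O:4]`

`COC(=O)O[C:8]1=[C:9](OC)[CH2:6][O:4][C:5](=O)[CH2:7]1>>COC(=O)O[C:8]([C:9](OC)=[CH2:6])=[CH2:7].O=[C:5]=[O:4]`

One class holds both reactions shown: taken from left to right as drawn, either one is a retro-hetero-Diels-Alder loss of carbon dioxide from a 3,6-dihydro-2-pyranone to a diene.

One substituent separates the two reactions: C8 carries a fluorine atom in the fluoro member and a methoxycarbonyloxy group, bound through an oxygen atom, in the methoxycarbonyloxy member. On the left-hand side of each reaction stands one molecule, a six-membered lactone whose ring runs C5, O4, C6, C9, C8, C7 and back to C5, with C5 as the carbonyl carbon and a ring double bond between C8 and C9. On the right-hand side stand two molecules, an open-chain diene and carbon dioxide. In both reactions the ring bonds C7-C5 and C6-O4 break, and the ring is gone. C5 and O4 belong to the carbon dioxide, where O4-C5 rises to a double bond. The diene is the carbon chain C7, C8, C9, C6: C7-C8 rises to a double bond, C9-C6 rises to a double bond, and C8-C9 drops to a single bond. C7 and C6 are its methylene ends. The changed group stands directly on C8 on both sides, an atom whose bonds change. On the left-hand side that places it next to C7, one end of the broken C7-C5 bond. On the right-hand side it sits on an inner carbon of the diene.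

Neither the kind of energy nor the medium changes: each number is an electronic reaction energy in the gas phase; the structures of reactants and products were optimised once, at B3LYP-D3(BJ)/def2-SVP, and both levels use them; which member has the lower, that is the more negative, reaction energy is said only for differences above 1.0 kcal/mol; a reaction energy is, for both members, the difference between the separate, relaxed molecules of the two sides, left-hand side subtracted from right-hand side.

Taken at M06-2X/def2-TZVP, the reaction energy is -5.4 kcal/mol in the fluoro member's case and -1.7 kcal/mol in the methoxycarbonyloxy member's; the two differ by 3.7 kcal/mol, with the fluoro member the lower.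

At ωB97M-V/def2-TZVP the reaction energy of the fluoro member is -5.3 kcal/mol and that of the methoxycarbonyloxy member -1.1 kcal/mol; the difference comes to 4.2 kcal/mol, and the lower value belongs to the fluoro member.

The difference, the methoxycarbonyloxy member's reaction energy less the fluoro member's, is itself a reaction energy: that of a formal exchange, the methoxycarbonyloxy member's reaction run forwards and the fluoro member's run backwards.

The shifts from M06-2X/def2-TZVP to ωB97M-V/def2-TZVP are +0.1 kcal/mol (the fluoro member) and +0.6 kcal/mol (the methoxycarbonyloxy member); the difference was +3.7 kcal/mol and becomes +4.2 kcal/mol: a change of 0.5 kcal/mol.

Within the class (388 counted pairs from 307 reactions), by size, reaction energies shift by 0.3 kcal/mol in the median and differences change by 0.3 kcal/mol; eight in ten differences change by no more than 0.6 kcal/mol; of 273 pairs with a lower member at M06-2X/def2-TZVP, that member is still the lower at ωB97M-V/def2-TZVP in 256, the other one in none, and the call is too close in 17; the pairs counted for the class include this pair.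

Looking ahead to the next pair of this class, estimate the difference at ωB97M-V/def2-TZVP by the one at M06-2X/def2-TZVP; eight times out of ten the two lie within 0.6 kcal/mol; the ranking is kept in 256 of 273 ranked pairs; for a single reaction energy the median shift, 0.3 kcal/mol, is not above the 0.3 kcal/mol by which a difference changes; the counts compare one setting with the other and give no verdict on either level.

For this pair the rule is off by 0.5 kcal/mol, a miss within the 0.6 kcal/mol that covers eight pairs in ten; at M06-2X/def2-TZVP as at ωB97M-V/def2-TZVP, the lower reaction energy belongs to the fluoro member.

How often such an estimate holds was counted on some computed cases of the class; for further cases it may hold less often.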